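Begin with what the forecaster could see: two drawn structures, the bonds that change between them, the level and the medium. What it could not see was any number from the calculation. The step as drawn is `Clc1cccc([N:7]=[N+:6]=[N-:8])c1.C[C:3](C)=[CH:9]CC#N>>C[C:3]1(C)[N:8]=[N:6][N:7](c2cccc(Cl)c2)[C@@H:9]1CC#N`. As drawn, from left to right, this step is a 1,3-dipolar cycloaddition of an azide to an alkene. Partner A is `[N-:8]=[N+:6]=[N:7]c1cccc(Cl)c1`, which bears N6, N7 and N8, and partner B is `C[C:3](C)=[CH:9]CC#N`, which bears C3 and C9. The product holds a five-membered ring. Two bonds form, N7-C9 and N8-C3. N7 carries the chlorinated aryl ring, C3 carries two methyl groups, and C9 carries one hydrogen and a methylene bearing the cyano group. Three things have to be known: how high the barrier is, how long the two new bonds are at the transition state, and where that transition state lies along the path.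

The forecaster reasoned that the two methyl groups would let C3 bear positive character. It concluded that C9 should be the nucleophilic end of the alkene and should reach toward N7, mistaking N7 for the electrophilic end, which in an azide is the terminal nitrogen, here N8. The forecaster expected N7-C9 to be the shorter new bond at the transition state. N8-C3 was expected to stay the longer one because C3 would be becoming a quaternary carbon. For the barrier, the forecaster reasoned that the azide would have to bend and that the alkene would have to give up its pi bond. Counting from the complex should add the cost of parting a weakly bound pair, and a quaternary centre in the making should add more. The forecaster pictured a transition state at a central position along the path.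

Geometry can be checked before any energy is needed. Take the bond from N7 to C9. The optimised structure has N7-C9 measuring 2.18 Å at the transition state, and the forecast of 2.12 Å for N7-C9 came out 0.06 Å too short, which counts as a hit. The second new bond needs the same check, and the structure holds N8-C3 measuring 2.10 Å. The forecast of 2.38 Å for N8-C3 came out 0.28 Å too long. N7-C9 at the transition state, 2.18 Å, is longer than N8-C3, 2.10 Å. The forecast that N7-C9 would be the shorter new bond does not hold. For scale, the ring in the product has N7-C9 measuring 1.46 Å at the product end of the path and N8-C3 measuring 1.49 Å.

A length by itself leaves open how much bonding exists at that point, so a second measure is needed. By bond order is meant the Wiberg bond order in the IAO basis, by charge the IAO charge, at B3LYP-D3(BJ)/def2-SVP. The new contacts show N7-C9 with a bond order of 0.31 at the transition state and N8-C3 with a bond order of 0.37. Inside the partners the calculation has N7-N6 with a bond order of 1.37, C9-C3 with a bond order of 1.47 and N8-N6 with a bond order of 2.08. How far have the two new bonds come? N7-C9 stands at 32% of its change in bond order, and N8-C3 stands at 38% of its change in bond order. On average the two forming bonds stand at 35% of their change in bond order. Where does that put the transition state along the path? The blind forecast that the transition state would be central does not hold: the transition state is early. Along the path the bonds change in one stage.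

Now the energies, which need a stated convention. For what follows, here the level is ωB97M-V/def2-TZVP//B3LYP-D3(BJ)/def2-SVP in the gas phase, energies are told in electronic energy and a barrier is measured from the complex of the two partners, save where something else is named. Has charge moved between the partners on the way up? Partner A has taken up 0.10 e of charge at the transition state, and partner B has given up 0.10 e of charge at the transition state. And the frontier orbitals? The gap from the HOMO of partner A to the LUMO of partner B at B3LYP-D3(BJ)/def2-SVP, 6.5 eV, is larger than the gap from the HOMO of partner B to the LUMO of partner A at B3LYP-D3(BJ)/def2-SVP, 5.7 eV. The overall balance of the step comes to a -24.4 kcal/mol reaction energy between the minima at the two ends of the path, in electronic energy at ωB97M-V/def2-TZVP//B3LYP-D3(BJ)/def2-SVP in the gas phase. What does it cost to bend the two molecules, and what comes back when they meet? The 23.8 kcal/mol of electronic energy to distort partner A, the 10.3 kcal/mol of electronic energy to distort partner B and the electronic interaction energy of -21.2 kcal/mol between them add up to the barrier of 12.9 kcal/mol in electronic energy above the separated molecules at B3LYP-D3(BJ)/def2-SVP in the gas phase. The electronic distortion energy of partner B at B3LYP-D3(BJ)/def2-SVP in the gas phase, 10.3 kcal/mol, is smaller than that of partner A, 23.8 kcal/mol. One height remains to be settled. Here the calculation gives a barrier that comes to 27.2 kcal/mol above the complex of the two partners, in electronic energy at ωB97M-V/def2-TZVP//B3LYP-D3(BJ)/def2-SVP in the gas phase. The blind forecast of 24.0 kcal/mol for the barrier in electronic energy above the complex of the two partners at ωB97M-V/def2-TZVP//B3LYP-D3(BJ)/def2-SVP in the gas phase came out 3.2 kcal/mol too low.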